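The forecaster could see the two drawn structures, the list of bonds that change and the conditions of the calculation; it could see no length, no bond order, no charge and no energy. The reactant is `C/C=[C:5](O)/[C:4](C)=[N:3]\N`, the product `C/C=[C:5](O)/[N+:3](N)=[C-:4]\C`. In the reactant C5 carries a hydroxyl group, belongs to a carbon-carbon double bond and is bonded to C4. C4 carries a methyl group and is doubly bonded to N3, which carries an amino group. Between the two structures C5-N3 forms and C5-C4 breaks. In the product N3 is drawn with a positive formal charge and C4 with a negative one. The three reacting atoms form a ring of three at the saddle point.

The forecaster reasoned that the product separates charge and has nothing on the anionic carbon to spread that charge. It reasoned that the methyl group on C4 would give the carbanion hardly any support, while the amino group on N3 should help the cationic nitrogen. The product was therefore expected to lie high above the neutral reactant. From this the forecaster inferred that the transition state should look like the product. It expected the bond from C5 to C4 to be strongly stretched there, and it expected the bond from C5 to N3 to be largely made. The forecaster concluded that the transition state would be late and that the barrier would be high.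

Bond orders (Wiberg, IAO basis) and IAO charges are ours, at B3LYP-D3(BJ)/def2-SVP on the geometries of the RGD1 data set. The saddle point and the energies are that set's own: electronic energies at B3LYP-D3/TZVP in the gas phase, each side as the set optimised it. The set assigned the saddle point to this reaction with a trained classifier, and it reports no path followed from it at a DFT level.

The question of geometry comes next. At the three-membered ring the calculation gives lengths of 1.77 Å for C5-N3 and 1.79 Å for C5-C4 at the transition state. The electron sharing in these two contacts is described by a bond order of 0.52 for C5-N3 and a bond order of 0.51 for C5-C4. On how far each has come: C5-N3 stands at 53% of its change in bond order, and C5-C4 stands at 52% of its change in bond order. For the pair as a whole, the two forming and breaking bonds have made 53% of their change in bond order on average. The charges of the three ring atoms speak to the separation of charge: the calculation gives -0.24 e on C4, 0.24 e on C5 and -0.09 e on N3.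

Then the energies. For the forward direction the calculation gives a barrier above the reactant that comes to 94.2 kcal/mol. Between the two sides it gives a 49.7 kcal/mol reaction energy. For the back reaction it gives a reverse barrier of 44.5 kcal/mol above the product.

The verdicts are taken item by item. On the forming bond: the blind forecast of 1.75 Å for C5-N3 at the transition state was 0.02 Å too short, which counts as a hit. On the breaking bond: the forecast of 2.05 Å for C5-C4 was 0.26 Å too long. On the position of the saddle point: the blind forecast that the transition state would be late does not hold: the transition state is central. On the energy of activation: the blind forecast of 58.0 kcal/mol for the barrier was 36.2 kcal/mol too low.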